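I look at what is drawn: `CC[N+:4](=[CH2:7])[C-:2](C#N)[C:6](C1OCCO1)=[O:3]>>CC[N:4]1[CH2:7][O:3][C:6](C2OCCO2)=[C:2]1C#N`. C7-O3 has to form. No bond breaks. C6-O3 drops to a single bond, N4-C7 drops to a single bond, and C2-C6 rises to a double bond. C2 carries the cyano group and the formal negative charge. N4 carries the ethyl group and the formal positive charge. C6 carries the dioxolane ring. O3 is bonded to C6 and C7 is bonded to N4, so the chain C7, N4, C2, C6, O3 closes on itself. The product holds a new ring of five atoms. The step drawn here, read from left to right, is a ring closure of an acyl azomethine ylide to a 4-oxazoline.

Two questions stand open. How high is the saddle point of this closure? And which number do I call its barrier, given that one saddle point can be quoted in several ways? I fix a convention now. Unless the sentence names something else, read every energy as electronic energy at ωB97M-V/def2-TZVP on geometries from B3LYP-D3(BJ)/def2-SVP in the gas phase and every barrier as measured from the reactant at its lowest located minimum. On that footing the calculation finds a barrier that comes to 7.5 kcal/mol above the reactant at its lowest located minimum, in electronic energy at ωB97M-V/def2-TZVP//B3LYP-D3(BJ)/def2-SVP in the gas phase.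

I move on through the kinds of energy. Zero-point energy comes in, and I have a barrier that comes to 7.5 kcal/mol above the reactant at its lowest located minimum, in electronic energy with zero-point energy at ωB97M-V/def2-TZVP//B3LYP-D3(BJ)/def2-SVP in the gas phase. Going from electronic energy to electronic energy with zero-point energy at B3LYP-D3(BJ)/def2-SVP in the gas phase moves the barrier, counted from the reactant at its lowest located minimum, by 0.0 kcal/mol: the two values count as about the same. Enthalpy is next, with a barrier that comes to 7.0 kcal/mol above the reactant at its lowest located minimum, in enthalpy at ωB97M-V/def2-TZVP//B3LYP-D3(BJ)/def2-SVP in the gas phase. Going from electronic energy to enthalpy at B3LYP-D3(BJ)/def2-SVP in the gas phase moves the barrier, counted from the reactant at its lowest located minimum, by 0.5 kcal/mol: the two values count as about the same. Free energy comes now, and the closure stands at a barrier that comes to 8.2 kcal/mol above the reactant at its lowest located minimum, in free energy (harmonic, 1 atm) at ωB97M-V/def2-TZVP//B3LYP-D3(BJ)/def2-SVP in the gas phase. Going from electronic energy to free energy (harmonic, 1 atm) at B3LYP-D3(BJ)/def2-SVP in the gas phase moves the barrier, counted from the reactant at its lowest located minimum, by 0.7 kcal/mol: the two values count as about the same. I swap the treatment of the low modes, and I get a barrier that comes to 8.0 kcal/mol above the reactant at its lowest located minimum, in free energy (low modes after Grimme, 1 atm) at ωB97M-V/def2-TZVP//B3LYP-D3(BJ)/def2-SVP in the gas phase. Going from electronic energy to free energy (low modes after Grimme, 1 atm) at B3LYP-D3(BJ)/def2-SVP in the gas phase moves the barrier, counted from the reactant at its lowest located minimum, by 0.5 kcal/mol: the two values count as about the same. For a dissolved species, the standard state is the reference concentration at which its free energy is quoted. I switch the standard state, and the harmonic treatment gives a barrier that comes to 8.2 kcal/mol above the reactant at its lowest located minimum, in free energy (harmonic, 1 M) at ωB97M-V/def2-TZVP//B3LYP-D3(BJ)/def2-SVP in the gas phase. The other treatment of the low modes gives a barrier that comes to 8.0 kcal/mol above the reactant at its lowest located minimum, in free energy (low modes after Grimme, 1 M) at ωB97M-V/def2-TZVP//B3LYP-D3(BJ)/def2-SVP in the gas phase.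

Now I keep the geometries and change the level. The barrier in electronic energy above the reactant at its lowest located minimum in the gas phase, always with the saddle point and the minima on both sides as optimised at B3LYP-D3(BJ)/def2-SVP, comes to 9.3 kcal/mol at B3LYP-D3(BJ)/def2-SVP, 8.0 kcal/mol at PBE0-D3(BJ)/def2-TZVP, 8.1 kcal/mol at ωB97X-D/6-311+G(d,p), 8.3 kcal/mol at ωB97X-D/def2-TZVP and 7.5 kcal/mol at ωB97M-V/def2-TZVP. I set two of these against the starting level. From B3LYP-D3(BJ)/def2-SVP to PBE0-D3(BJ)/def2-TZVP//B3LYP-D3(BJ)/def2-SVP the barrier, counted from the reactant at its lowest located minimum, falls by 1.3 kcal/mol; both barriers are in electronic energy in the gas phase. From B3LYP-D3(BJ)/def2-SVP to ωB97X-D/6-311+G(d,p)//B3LYP-D3(BJ)/def2-SVP the barrier, counted from the reactant at its lowest located minimum, falls by 1.2 kcal/mol; both barriers are in electronic energy in the gas phase.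

Last comes the medium. Going from the gas phase to a conductor-like polarizable continuum model of acetonitrile at B3LYP-D3(BJ)/def2-SVP, in electronic energy, moves the barrier, counted from the reactant at its lowest located minimum, by 0.7 kcal/mol: the two values count as about the same. Then the other model of that solvent: going from the gas phase to the SMD (solvation model based on density) continuum model of acetonitrile at B3LYP-D3(BJ)/def2-SVP, in electronic energy, moves the barrier, counted from the reactant at its lowest located minimum, by 0.4 kcal/mol: the two values count as about the same. Now the second solvent. Going from the gas phase to a conductor-like polarizable continuum model of toluene at B3LYP-D3(BJ)/def2-SVP, in electronic energy, moves the barrier, counted from the reactant at its lowest located minimum, by 0.3 kcal/mol: the two values count as about the same. Its other model remains: going from the gas phase to the SMD (solvation model based on density) continuum model of toluene at B3LYP-D3(BJ)/def2-SVP, in electronic energy, moves the barrier, counted from the reactant at its lowest located minimum, by 0.4 kcal/mol: the two values count as about the same.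

I turn to where the step leads. The closure shows a -1.3 kcal/mol reaction energy between the minima at the two ends of the path, in electronic energy at B3LYP-D3(BJ)/def2-SVP in the gas phase. The closure has a -7.9 kcal/mol reaction energy between the minima at the two ends of the path, in electronic energy at ωB97M-V/def2-TZVP//B3LYP-D3(BJ)/def2-SVP in the gas phase.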